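`CC(=O)[N-:5][N+:9](C)=[CH2:2].C[C:6]#[CH:8]>>CC(=O)[N:5]1[N:9](C)[CH2:2][C:6](C)=[CH:8]1`

`CC(=O)[N-:5][N+:9](C)=[CH2:2].Br[C:6]#[CH:8]>>CC(=O)[N:5]1[N:9](C)[CH2:2][C:6](Br)=[CH:8]1`

The two reactions drawn here belong to one class: read from left to right, each is a 1,3-dipolar cycloaddition of an azomethine imine to an alkyne.

The azomethine imine is the same in the methyl member and the bromo member. It is a chain of three atoms: a methylene carbon, C2, is double-bonded to N9, which carries a methyl group and a formal plus charge, and N9 is joined to N5, which carries an acetyl group and a formal minus charge. The partner in each reaction is a terminal alkyne, with a hydrogen on C8. In both reactions C2-C6 and N5-C8 are the two new bonds, and no bond is drawn as breaking. C2-N9 drops to a single bond, and C6-C8 drops to a double bond. The one group that differs stands on C6: a methyl group in the methyl member, whose alkyne is propyne, and a bromine atom in the bromo member, whose alkyne is bromoacetylene. That group sits directly on a reacting atom, at one end of the new C2-C6 bond. Each product is a neutral five-membered ring with two neighbouring nitrogens. The ring keeps the acetyl group on N5, the methyl group on N9 and the varied group on C6.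

Two barriers that lie 1.0 kcal/mol or less apart count as too close to call; a barrier means, for both members, the height above the separated molecules; every barrier below is an electronic energy at B3LYP-D3(BJ)/def2-SVP; no structure is optimised anew in the solvent model: the geometries are the gas-phase ones.

In the gas phase the barrier is 8.7 kcal/mol for the methyl member and 7.2 kcal/mol for the bromo member: the two lie 1.5 kcal/mol apart, and the bromo member has the lower barrier.

In a conductor-like polarizable continuum model of acetonitrile the calculation gives 11.0 kcal/mol for the methyl member and 9.5 kcal/mol for the bromo member, a gap of 1.5 kcal/mol with the bromo member as the lower.

Going from the gas phase to the conductor-like model of acetonitrile, the barrier of the methyl member moves by +2.3 kcal/mol, that of the bromo member by +2.3 kcal/mol; the gap, the bromo member's barrier less the methyl member's, stays at -1.5 kcal/mol: no move, to the tenth.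

Taking the counted pairs of the class together, 57 pairs of 70 reactions, the sizes of the moves have these medians: 2.3 kcal/mol for a barrier, 0.5 kcal/mol for a gap; for eight of ten gaps the move is 0.9 kcal/mol or less; counted over the 42 pairs whose gap is called in the gas phase: the same order in the conductor-like model of acetonitrile in 36, the other order in none, too close to call in 6; this pair is among those counted.

For a further pair of this class, the estimate of the gap in the conductor-like model of acetonitrile is the gap in the gas phase, to within 0.9 kcal/mol in eight cases of ten; against a gap's 0.5 kcal/mol, a barrier's own median move is 2.3 kcal/mol: twice as much or more; the 0.9 kcal/mol comes from the spread of the gaps' moves and holds nothing of the error of the continuum model.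

Here the gap moves by 0.0 kcal/mol and so lies within the 0.9 kcal/mol that eight of ten keep; the bromo member has the lower barrier in the gas phase and in the conductor-like model of acetonitrile alike: the order holds.

How often such an estimate holds was counted on some computed cases of the class; for further cases it may hold less often.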